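Question: for the rearrangement `C[C@H:2]([OH:3])[C@@:7]1(O)O[C@H:4]1C>>C[C@@H:2]1[C:7](O)([OH:3])O[C@H:4]1C`, how high is the barrier, how long are the two breaking bonds at the transition state, and where on the path does that transition state sit?

The forecaster could see the two structures, the bonds that change, the level and the medium; it could see no number of the calculation. In the reactant, C2 carries a methyl group, a hydrogen and the hydroxyl oxygen O3, and it is joined to C7. C7 carries a second hydroxyl group and belongs to a three-membered ring with the ring oxygen and C4, and C4 carries a methyl group. In the product, C2, C7, C4 and the ring oxygen make up a four-membered ring, and C7 carries two hydroxyl groups, one of them through O3. So C2-O3 and C7-C4 break, C4-C2 and C7-O3 form, and C2 and C7 stay joined: O3 passes from C2 to C7 while C4 passes from C7 to C2.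

The forecaster reasoned that two strong sigma bonds would be partly broken at once and that the new ones would be only partly made. It thought such an exchange would be costly. The forecaster argued that opening the three-membered ring would soften this cost. It reasoned that the lone pairs of the oxygens on C7 would also help as O3 approached. The forecaster concluded that these effects would make the step viable but would keep its barrier away from those of ionic rearrangements. The forecaster pictured a balanced transition state with the two migrations equally advanced. It reasoned that carbon-carbon bonds would start out longer and that the breaking one would stretch further than the breaking carbon-oxygen bond. The forecaster judged that the matching kinds of bond on the breaking and forming sides would place the transition state centrally between reactant and product.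

Energies come next: barriers are counted from the minimum at the reactant end of the path; unless something else is named they are given in electronic energy, in the gas phase, at ωB97M-V/def2-TZVP//B3LYP-D3(BJ)/def2-SVP. The calculation gives a 94.0 kcal/mol barrier in electronic energy above the minimum at the reactant end of the path at ωB97M-V/def2-TZVP//B3LYP-D3(BJ)/def2-SVP in the gas phase. The blind forecast of 45.0 kcal/mol for the barrier in electronic energy above the minimum at the reactant end of the path at ωB97M-V/def2-TZVP//B3LYP-D3(BJ)/def2-SVP in the gas phase lies 49.0 kcal/mol under the calculated value. Across the step it places a -18.5 kcal/mol reaction energy in electronic energy between the minima at the two ends of the path at ωB97M-V/def2-TZVP//B3LYP-D3(BJ)/def2-SVP in the gas phase.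

The saddle point has a single imaginary frequency of 697i cm-1; of the stretching of the four forming and breaking bonds in the imaginary mode, C2-O3 makes up 34%. The breaking carbon-carbon bond comes first among the lengths, and the optimised structures have C7-C4 at 1.48 Å at the reactant end of the path and C7-C4 at 2.03 Å at the transition state. The forecast of 2.10 Å for C7-C4 is 0.07 Å longer than the calculated value and counts as a hit. The breaking carbon-oxygen bond appears as C2-O3 at 1.41 Å at the reactant end of the path and C2-O3 at 1.99 Å at the transition state. For this bond, the forecast of 2.00 Å for C2-O3 is 0.01 Å longer than the calculated value and counts as a hit. Of the forming bonds, the computed path has C4-C2 at 2.37 Å and C4-C2 at 1.54 Å at the product end of the path, then C7-O3 at 1.99 Å at the transition state and C7-O3 at 1.39 Å at the product end of the path.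

How far have the four bonds come at the saddle point? Here, by bond order is meant the Wiberg bond order in the IAO basis, by charge the IAO charge, at B3LYP-D3(BJ)/def2-SVP. The bond order of C7-C4 at the transition state, 0.19, is smaller than that of C2-O3, 0.35. The bond order of C4-C2 at the transition state, 0.32, and that of C7-O3, 0.29, are about the same. On the atoms of the migrating carbon, the calculation sets a charge of 0.05 e on C4 at the reactant end of the path beside a charge of -0.14 e on C4 at the transition state. Its partner at the other end of the breaking bond has a charge of 0.37 e on C7 at the reactant end of the path and a charge of 0.54 e on C7 at the transition state. In terms of progress, C7-C4 stands at 82% of its change in bond order, and C2-O3 stands at 66% of its change in bond order. On the forming side, C4-C2 stands at 32% of its change in bond order, and C7-O3 stands at 27% of its change in bond order. On average the four forming and breaking bonds stand at 52% of their change in bond order, and the path has a single stage. The blind forecast that the transition state would be central holds: the saddle point is central.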